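A forecaster would begin from the drawn reaction alone and would think first of the ring on its left side: `C[C@@H:2]1[CH:6]=[C:8](c2ccccc2Cl)[CH2:7][C:5](=O)[O:1]1>>C/[CH:2]=[CH:6]/[C:8](c1ccccc1Cl)=[CH2:7].O=[C:5]=[O:1]`. As drawn, from left to right, this step is a retro-hetero-Diels-Alder loss of carbon dioxide from a 3,6-dihydro-2-pyranone to a diene. The ring as drawn has six atoms: O1, C5, C7, C8, C6 and C2. C2 bears a methyl group, C7 is a methylene, C8 bears a chlorophenyl group and C5 is the carbonyl carbon. Two bonds break, C2-O1 and C7-C5, and C5 leaves with both oxygens as carbon dioxide. On the product side C6-C2, C7-C8 and O1-C5 have each risen to a double bond, while C8-C6 has dropped to a single bond.

The forecaster reasoned that stretching C2-O1 should be easy because C2 carries a methyl group and stands allylic to the shifting double bond. It expected the developing positive character at C2 to be stabilised by that methyl group and by conjugation into the neighbouring double bond. The forecaster thought that the ester oxygen O1 would hold its electrons comfortably. Breaking C7-C5 was expected to leave a carbanion-like methylene carbon that would be less well stabilised, although the aryl group on C8 should help once the new double bond formed. The forecaster assumed that carbon-oxygen bonds would break at shorter separations than carbon-carbon bonds. It expected C2-O1 to be the shorter of the two distances at the saddle point, with C7-C5 somewhat longer. The forecaster judged that the gain would be only the conjugated aryl diene and a very stable small molecule. The forecaster inferred the height of the barrier from that gain. The transition state should be central, with both bonds partly broken.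

The calculation comes next, and energies open it. Energies are given in electronic energy at ωB97M-V/def2-TZVP//B3LYP-D3(BJ)/def2-SVP in the gas phase, unless something else is named, and a barrier is counted from the reactant at its lowest located minimum. The calculation assigns the step a reaction energy in electronic energy between the separate, relaxed molecules of the two sides at ωB97M-V/def2-TZVP//B3LYP-D3(BJ)/def2-SVP in the gas phase that comes to 3.1 kcal/mol. For the climb itself it gives a barrier in electronic energy above the reactant at its lowest located minimum at ωB97M-V/def2-TZVP//B3LYP-D3(BJ)/def2-SVP in the gas phase that comes to 38.9 kcal/mol. The blind forecast of 43.0 kcal/mol for the barrier in electronic energy above the reactant at its lowest located minimum at ωB97M-V/def2-TZVP//B3LYP-D3(BJ)/def2-SVP in the gas phase was 4.1 kcal/mol too high.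

The geometry of the two breaking bonds is the next question. The optimised structures have C7-C5 at 1.52 Å at the reactant end of the path and C7-C5 at 1.70 Å at the transition state. The forecast of 2.30 Å for C7-C5 was 0.60 Å too long. The same structures carry C2-O1 at 1.44 Å at the reactant end of the path and C2-O1 at 2.26 Å at the transition state. The forecast of 2.05 Å for C2-O1 was 0.21 Å too short.

Lengths alone leave open how the electrons are shared out along the ring. The charges are IAO charges and the bond orders are of Wiberg's kind, in the IAO basis, at B3LYP-D3(BJ)/def2-SVP. The saddle point has C7-C5 with a bond order of 0.70 at the transition state and C2-O1 with a bond order of 0.24. Around the ring it carries C7-C8 with a bond order of 1.20 and C8-C6 with a bond order of 1.40. The same structure has C6-C2 with a bond order of 1.46 and O1-C5 with a bond order of 1.49. Of the atoms bound for carbon dioxide, the oxygen shows O1 with a charge of -0.34 e at the reactant end of the path and O1 with a charge of -0.47 e at the transition state. The carbonyl carbon shows C5 with a charge of 0.52 e at the reactant end of the path and C5 with a charge of 0.53 e at the transition state.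

That leaves the look of the transition state. The path runs in one stage. C7-C5 has made 28% of its change in bond order at the transition state, and C2-O1 has made 74% of its change in bond order. On average the two breaking bonds stand at 51% of their change in bond order. The blind forecast that the transition state would be central holds: this is a central transition state.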